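I start with what hangs on the reacting atoms in the drawing: `COC(=O)[N-:9][N+:7](C)=[CH2:1].[CH2:4]=[CH2:2]>>COC(=O)[N:9]1[N:7](C)[CH2:1][CH2:4][CH2:2]1`. The step drawn here, read from left to right, is a 1,3-dipolar cycloaddition of an azomethine imine to an alkene. The azomethine imine carries a methoxycarbonyl group on N9, and that nitrogen holds the formal negative charge. Its neighbour N7 holds the formal positive charge and bears a methyl group. N7 is also double-bonded to C1, a bare methylene end with two hydrogens and no substituent. The other molecule on the left is ethylene: C4 and C2 are two methylene carbons joined by a double bond, and each has only its two hydrogens. The right side has one molecule, a neutral ring of five atoms, in which N7 and N9 are neighbours and C1, C4 and C2 form a three-carbon chain linking them. Two new bonds make that ring. C1-C4 forms between the methylene end of the azomethine imine and one carbon of ethylene. N9-C2 forms between the nitrogen with the methoxycarbonyl group and the other carbon of ethylene. C1-N7 drops to a single bond, and C4-C2 drops to a single bond as well. Both formal charges are gone on the product side. The comparison is of electronic energies in the gas phase; each reaction energy is taken between the separate, relaxed molecules of the two sides; the geometries come from B3LYP-D3(BJ)/def2-SVP and stay the same at both levels. The reaction energy of this step is -46.2 kcal/mol at B3LYP/def2-SVP, -51.7 kcal/mol at B3LYP-D3(BJ)/def2-SVP: the reaction energy shifts by -5.5 kcal/mol. Over 238 counted steps of this class, the median shift is -8.8 kcal/mol and eight of ten fall between -10.7 kcal/mol and -7.3 kcal/mol; among those counted, this step lies over that span. As to a further step of the class, the reaction energy at B3LYP-D3(BJ)/def2-SVP is estimated as the one at B3LYP/def2-SVP less 8.8 kcal/mol, with a margin of 1.9 kcal/mol (how far that span reaches from its median); such a margin covers the move from one level to the other and says nothing of the error left at the second. Worked on this step, -46.2 kcal/mol less 8.8 kcal/mol makes -55.0 kcal/mol; the calculation at B3LYP-D3(BJ)/def2-SVP has -51.7 kcal/mol, 3.3 kcal/mol away, outside the margin.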